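Start at the reactant end. Two separate molecules, nothing joined yet. I write the change down as drawn: `COC(=O)[C:6](C#N)=[N+:7]=[N-:4].C1CC1[N:5]=[CH2:3]>>COC(=O)[C@@:6]1(C#N)[N:7]=[N:4][N:5](C2CC2)[CH2:3]1`.

As drawn, from left to right, this step is a 1,3-dipolar cycloaddition of a diazo compound to an imine.

I take the left molecule: `COC(=O)[C:6](C#N)=[N+:7]=[N-:4]`. I find one central carbon, C6. It carries the ester group and the cyano group. C6 is double-bonded to N7, and N7 is double-bonded to N4. N7 bears a plus charge. N4 bears a minus charge. So the chain C6, N7, N4 has three atoms, and its two ends are C6 and N4.

Now the right molecule: `[CH2:3]=[N:5]C1CC1`. C3 is a methylene end. It is double-bonded to N5. N5 carries the cyclopropyl ring, a ring of three carbons. So this partner offers two neighbouring atoms, C3 and N5.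

Next the product: `COC(=O)[C@:6]1(C#N)[CH2:3][N:5](C2CC2)[N:4]=[N:7]1`. It holds a ring of five atoms. I walk round it: C6 to N7, N7 to N4, N4 to N5, N5 to C3, C3 back to C6. The formal charges are gone. C6 still holds the ester group and the cyano group. N5 still holds the cyclopropyl ring.

Setting the two sides against each other gives me the bonds. Two bonds form: C6-C3 and N4-N5. C6-N7 drops to a single bond. C3-N5 drops to a single bond. I track these by their labels.

I need my terms in place before any number. Energies are given in electronic energy at B3LYP-D3(BJ)/def2-SVP in the gas phase and a barrier is counted from the complex of the two partners, unless something else is named. The bond orders are of Wiberg's kind, in the IAO basis.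

Now I walk the path from the reactant end. Where does the transition state lie? By the calculation, the transition state comes at 33% of the stretch of the path in which the bonds change. The atoms to watch there are C6, C3, N4 and N5. Along the computed path, at 33% of the stretch of the path in which the bonds change, the electronic energy at B3LYP-D3(BJ)/def2-SVP in the gas phase is 28.4 kcal/mol above the complex of the two partners, with C6-C3 at 2.06 Å (bond order 0.45), N4-N5 at 2.00 Å (0.43).

How high is that barrier? The calculation gives a 28.4 kcal/mol barrier in electronic energy above the complex of the two partners at B3LYP-D3(BJ)/def2-SVP in the gas phase. Beside it stands a 29.7 kcal/mol barrier in electronic energy above the complex of the two partners at ωB97M-V/def2-TZVP//B3LYP-D3(BJ)/def2-SVP in the gas phase.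

How far have the two forming bonds come at that saddle point? Early or late is judged here by the bond orders: on average the two forming bonds have come 41% of their way at the transition state (early under 40%, late over 60%), which makes it central; the place on the way, in per cent of the stretch, is a second measure. The path has a single stage.

I move on along the path. C6-C3 and N4-N5 are still the bonds to read. The calculation finds that at 99% of the stretch of the path in which the bonds change, the electronic energy at B3LYP-D3(BJ)/def2-SVP in the gas phase is 0.8 kcal/mol below the complex of the two partners, with C6-C3 at 1.55 Å (bond order 0.96), N4-N5 at 1.39 Å (1.10). In the calculation, the point at 99% of that stretch is not the path's end: its energy stands 7.4 kcal/mol above the minimum at the product end of the path. The calculation puts the step at a reaction energy of -8.2 kcal/mol in electronic energy between the minima at the two ends of the path at B3LYP-D3(BJ)/def2-SVP in the gas phase.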